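In the step `CC(=O)O[CH2:3][C:6]1([Se@@:5](C)=[O:7])CCCC1>>CC(=O)O[CH:3]=[C:6]1CCCC1.C[Se:5][OH:7]`, which bonds between the named atoms have to be made and broken, and what stands at those atoms? The step drawn here, read from left to right, is a selenoxide syn elimination.

H3-O7 has to be made, and H3-C3 and C6-Se5 have to be broken. In the reactant `CC(=O)O[CH2:3][C:6]1([Se@@:5](C)=[O:7])CCCC1`, C6 is a member of a saturated five-membered carbocycle, and it carries Se5 and C3 as its two substituents outside the ring. Se5 bears a methyl group and O7, an oxygen drawn double-bonded to selenium. C3 is a methylene carbon: it is bound to C6, to two hydrogens, one of them H3, and to the oxygen of an acetate ester. H3 passes from C3 to O7, and Se5 leaves C6 with O7 still attached. C3-C6 rises to a double bond, which stands outside the ring. One product, `CC(=O)O[CH:3]=[C:6]1CCCC1`, is an enol acetate, in which C3 bears the ester oxygen and one hydrogen. The other product, `C[Se:5][OH:7]`, has Se5 singly bound to the methyl group and to O7, and O7 bears the former H3.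

One level serves throughout, B3LYP-D3(BJ)/def2-SVP, and the energies are electronic; a solvent model enters by single points alone, on the geometries optimised in the gas phase; every barrier is taken from the reactant at its lowest located minimum. For this step a barrier of 21.7 kcal/mol in the gas phase stands beside one of 22.6 kcal/mol in a conductor-like polarizable continuum model of toluene; the shift with the change of medium is +0.9 kcal/mol. Among the steps counted for the class, 134 in all, the median of the shifts is +1.1 kcal/mol, and +0.4 kcal/mol to +1.5 kcal/mol is the span of eight in ten; this step is one of the counted; it lies within that span. When a further step of the class is taken up, the class's rule gives that step's barrier in the conductor-like model of toluene as the one in the gas phase plus 1.1 kcal/mol, the margin being 0.7 kcal/mol, the farthest that the span runs from its median; no error of a continuum model is in that margin, only the spread of the shift; the margin of this class is larger than half of its median shift (0.7 kcal/mol against 1.1 kcal/mol): in eight of ten counted steps the barrier shifts the same way, by +0.4 kcal/mol at one end and +1.5 kcal/mol at the other. Carried out on this step, the rule gives 21.7 kcal/mol plus 1.1 kcal/mol, that is 22.8 kcal/mol; computed in the conductor-like model of toluene, the barrier is 22.6 kcal/mol; the two lie 0.2 kcal/mol apart, inside the margin; the barrier in the gas phase, left as it is, lies 0.9 kcal/mol from the value computed in the conductor-like model of toluene. This step's gas-phase barrier is better taken from ωB97M-V/def2-TZVP, which on the same geometries gives 31.1 kcal/mol.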